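The 3-cyanophenyl member is `C[N+:7]([B-:9](F)(F)[CH2:4][C:5](c1cccc(C#N)c1)=[CH2:1])=[CH2:8]>>C[N:7]([B:9](F)F)[CH2:8][CH2:1][C:5](c1cccc(C#N)c1)=[CH2:4]`, and the propyl member is `CCC[C:5](=[CH2:1])[CH2:4][B-:9](F)(F)[N+:7](C)=[CH2:8]>>CCC[C:5]([CH2:1][CH2:8][N:7](C)[B:9](F)F)=[CH2:4]`. As drawn, from left to right, either reaction is a transfer of the allyl group from boron to the imine carbon within the adduct of an allylborane with an imine, over a ring of six, giving an aminoborane.

The 3-cyanophenyl member and the propyl member share the same working part. B9 holds two fluorines, is bonded to N7 and to C4, and has a formal minus charge. N7 carries a methyl group and a formal plus charge, and it is double-bonded to the methylene carbon C8. On the other side of boron, C4 is a methylene joined to C5, and C5 is double-bonded to the methylene end C1. Read along the molecule, C1, C5, C4, B9, N7 and C8 make a chain of six atoms whose two ends are C1 and C8. In both members the new bond C1-C8 forms and C4-B9 breaks. C1-C5 drops to a single bond, C5-C4 rises to a double bond, and N7-C8 drops to a single bond.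

The one change between the members is the group on C5. In the 3-cyanophenyl member it is a benzene ring bonded through one ring carbon, with a cyano group at the meta position. In the propyl member it is a straight chain of three carbons. C5 is an end of neither the bond that forms nor the bond that breaks, and it is bonded directly to C1 and to C4. The group stands next to both. Each product is a neutral aminoborane: N7 carries the methyl group, C8 and B9, and B9 carries two fluorines. C8 and C1 make a two-carbon link from N7 to C5, and C5 keeps its group and has C4 as its methylene end.

The kind of energy and the level stay the same throughout: electronic energy, at B3LYP-D3(BJ)/def2-SVP; at 1.0 kcal/mol or less a gap counts as too close to call; both media use one set of geometries, optimised in the gas phase; a barrier means, for both members, the height above the reactant at its lowest located minimum. For the 3-cyanophenyl member the barrier in the gas phase is 4.7 kcal/mol, for the propyl member it is 3.7 kcal/mol; at 1.0 kcal/mol apart the two are too close to call. The 3-cyanophenyl member comes to a barrier of 5.6 kcal/mol in a conductor-like polarizable continuum model of toluene, the propyl member to one of 4.5 kcal/mol; the gap is 1.1 kcal/mol, and the lower barrier is the propyl member's. Between the gas phase and the conductor-like model of toluene the two barriers move by +0.9 kcal/mol (the 3-cyanophenyl member) and +0.8 kcal/mol (the propyl member); the propyl member's barrier less the 3-cyanophenyl member's makes a gap of -1.0 kcal/mol before the change and of -1.1 kcal/mol after, a move of 0.1 kcal/mol. With 182 pairs of 134 reactions of this class counted, the median size of a barrier's move is 1.1 kcal/mol, that of a gap's move 0.3 kcal/mol; 0.6 kcal/mol or less is the move of eight gaps in ten; 117 of the pairs have a gap that is called in the gas phase: in the conductor-like model of toluene the order is kept in 110 of these, turned round in none and too close to call in 7; this pair is one of those counted. Where a further pair of the class comes in, the gap in the conductor-like model of toluene is usually found within 0.6 kcal/mol of the gap in the gas phase; a single barrier is another matter: its median move, 1.1 kcal/mol, is at least twice the gap's, 0.3 kcal/mol; what is counted is what the change of medium does to a pair's gap, not the error of the continuum model. This pair's own move of the gap, 0.1 kcal/mol, lies within the 0.6 kcal/mol that covers eight cases of ten; and an order that cannot be called in the gas phase is called in the conductor-like model of toluene: the lower barrier is the propyl member's.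

How often such an estimate holds was counted on some computed cases of the class; for further cases it may hold less often.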